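Start with what the forecaster could see, and what it could not. It had the drawn structures, the list of bonds that change, the level and the medium; it had no number of the calculation. You can read the same drawing yourself: `[H]/N=[C:4](N)/[N:6]=[N:2]\[CH2:8][CH3:3]>>[CH2:3]=[CH2:8].[H]/N=[CH:4]\N.[N:6]#[N:2]`. The reactant `[H]/N=[C:4](N)/[N:6]=[N:2]\[CH2:8][CH3:3]` carries an ethyl group on one end of an azo unit and an amidine carbon on the other end. Three fragments leave the step: `[CH2:3]=[CH2:8]`, `[H]/N=[CH:4]\N` and `[N:6]#[N:2]`. What has to happen to the bonds? C4-H3 forms. C3-H3 breaks, C8-N2 breaks, and C4-N6 breaks. The reacting atoms C3, H3, C4, N6, N2 and C8 make up a ring of six.

Now the reasoning from the structures alone. The forecaster reasoned that H3 sits on an unactivated methyl carbon and would get no help in leaving. It thought that the two nitrogen substituents on C4 should make that carbon a reluctant acceptor of hydrogen. Both points, the forecaster argued, should push the barrier up. Against that, the forecaster judged the azo unit to be an excellent leaving fragment, so that the loss of dinitrogen should pull the barrier down again. The barrier it guessed was a balance of these two pulls. The forecaster expected the step to be strongly downhill, since a dinitrogen triple bond is released. From that it inferred that the transition state should lie on the reactant side. The hydrogen was expected to have begun to leave C3 while still being away from C4, so the new bond should be long. For C8-N2 the forecaster expected only a moderate stretch, since it thought the driving force would commit the system to products after little extension.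

How high is the climb, then? A word on conventions before the answer: energies are given in electronic energy at ωB97M-V/def2-TZVP//B3LYP-D3(BJ)/def2-SVP in the gas phase, unless something else is named, and a barrier is counted from the minimum at the reactant end of the path. For this fragmentation the calculation finds a 49.5 kcal/mol barrier in electronic energy above the minimum at the reactant end of the path at ωB97M-V/def2-TZVP//B3LYP-D3(BJ)/def2-SVP in the gas phase. On that height, the blind forecast of 35.0 kcal/mol for the barrier in electronic energy above the minimum at the reactant end of the path at ωB97M-V/def2-TZVP//B3LYP-D3(BJ)/def2-SVP in the gas phase lies 14.5 kcal/mol under the calculated value.

Next you look at the geometry of the saddle point, beginning with the hydrogen in flight. The optimised structure has a C4-H3 distance of 1.54 Å at the transition state. The forecast of 1.55 Å for C4-H3 is 0.01 Å longer than the calculated value and counts as a hit. The bond that H3 is leaving shows a C3-H3 distance of 1.21 Å.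

What about the link between the ethyl group and the azo unit? It starts with a C8-N2 distance of 1.48 Å at the reactant end of the path. The computed saddle point shows a C8-N2 distance of 1.90 Å at the transition state. For this distance, the forecast of 1.80 Å for C8-N2 is 0.10 Å shorter than the calculated value and counts as a hit. On the other side of the azo unit, C4-N6 at the transition state, 1.98 Å, is longer than C8-N2, 1.90 Å.

How far have the bonds come? You need one more convention here: bond orders are Wiberg bond orders in the IAO basis and charges are IAO charges, at B3LYP-D3(BJ)/def2-SVP. For the hydrogen transfer, C4-H3 has covered 30% of the way to its product bond order at the transition state, and C3-H3 has covered 33% of the way to its product bond order. For the two bonds to nitrogen, C8-N2 has covered 47% of the way to its product bond order, and C4-N6 has covered 58% of the way to its product bond order. Over the whole ring, the four forming and breaking bonds have made 42% of their change in bond order on average. Where does that put the saddle point along the path? The blind forecast that the transition state would be early does not hold: this is a central transition state.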